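Question: for the step `CO[B:2](OC)[CH2:6][C:4](c1ccccc1F)=[O:9]>>CO[B:2](OC)[O:9][C:4](c1ccccc1F)=[CH2:6]`, which bonds change, what sits at the reacting atoms, and what does the calculation give for its barrier?

B2-O9 has to be made and B2-C6 has to be broken. The step drawn here, read from left to right, is a 1,3-shift of boron from carbon to oxygen in an alpha-boryl ketone.

The reactant is a neutral molecule with no formal charge on any atom. Boron B2 carries three single bonds: two go to the oxygens of two methoxy groups, and the third goes to C6. C6 is a methylene carbon with two hydrogens, and its remaining bond runs to C4. C4 is the carbonyl carbon: it holds O9 by a double bond and also bears a benzene ring. That ring has six carbons and one fluorine, and the fluorine stands on the ring carbon next to the one joined to C4. O9 has no other bond in the reactant, so the reacting atoms form an open chain, B2, C6, C4, O9, with boron at one end and oxygen at the other. The fluorine is not one of the reacting atoms.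

In the same step, C6-C4 rises to a double bond and C4-O9 drops to a single bond. No hydrogen changes its place, and the two methoxy groups and the fluorinated ring keep their bonds as drawn. What is new in the product is the link through oxygen: B2 now bears three oxygens, O9 among them, and C6 is a methylene end doubly bonded to C4.

Gas phase, electronic energies, barriers from the reactant at its lowest located minimum; the geometries come from B3LYP-D3(BJ)/def2-SVP. This step's barrier reads 26.3 kcal/mol at B3LYP-D3(BJ)/def2-SVP and 24.2 kcal/mol at ωB97M-V/def2-TZVP, a move by -2.1 kcal/mol. Eight of ten of the 50 steps of its class computed alike show a move between -2.9 kcal/mol and -0.8 kcal/mol, with a median of -1.9 kcal/mol: this step lies inside that span. The barrier at B3LYP-D3(BJ)/def2-SVP with the class's median added came within 1.1 kcal/mol of the barrier at ωB97M-V/def2-TZVP in eight of ten or more of these steps: allow for as much on a next step of the class. For this step too the sum came within the allowance: 24.4 kcal/mol, 0.2 kcal/mol from its barrier at ωB97M-V/def2-TZVP; without the median added the miss is 2.1 kcal/mol; this step is one of the 50 steps counted.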